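As drawn, the azide `N#CC[N:2]=[N+:5]=[N-:9]` carries a cyanomethyl group on N2, the nitrogen at one end of its chain of three, with N5 in the middle and N9 bare at the other end. The alkene `CC(C)(C)O/[CH:6]=[CH:4]/C` has a tert-butoxy group joined through oxygen to C6 and a methyl group on C4, and each of these two carbons also holds one hydrogen. Two orientations of the partners are possible, and the same five atoms take part in both. One orientation, `N#CC[N:2]=[N+:5]=[N-:9].CC(C)(C)O/[CH:6]=[CH:4]/C>>CC(C)(C)O[C@@H:6]1[N:2](CC#N)[N:5]=[N:9][C@H:4]1C`, forms N2-C6 and N9-C4 and leads to `C[C@@H]1N=NN(CC#N)[C@H]1OC(C)(C)C`; this is the tert-butoxy-bearing carbon at substituted nitrogen path. The other, `N#CC[N:2]=[N+:5]=[N-:9].CC(C)(C)O/[CH:6]=[CH:4]/C>>CC(C)(C)O[C@@H:6]1[N:9]=[N:5][N:2](CC#N)[C@H:4]1C`, forms N2-C4 and N9-C6 and leads to `C[C@H:4]1[C@H:6](OC(C)(C)C)[N:9]=[N:5][N:2]1CC#N`, the tert-butoxy-bearing carbon at terminal nitrogen path. Either way a ring of five atoms closes, with the methyl group and the tert-butoxy group on neighbouring ring carbons. On either path C6-C4 drops to a single bond, and N2-N5 drops to a single bond. The drawings fix which atoms join; they say nothing on how high either barrier is.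

From the structures alone one would expect the oxygen lone pair to push electron density onto C4. That should make C4 the nucleophilic end of the double bond and C6 the electrophilic end. The forecaster reasoned that the cyano group would leave the azide electron-poor and that electrons would flow from the alkene into the azide. The forecaster thought that N9 would be the most electrophilic nitrogen and that N2 would be the more nucleophilic end of the azide. Matching those ends should join N9 to C4 and N2 to C6. The forecaster argued that the other pairing would be a mismatch and that it would lose oxygen lone-pair donation into the new bond at C6. The tert-butoxy group near the cyanomethyl group should cost something on the matched path, but the forecaster judged that the electronic matching would outweigh it. The forecaster expected that the substituted-nitrogen path would have the lower barrier by a clear margin.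

Energies are given in electronic energy at ωB97M-V/def2-TZVP//B3LYP-D3(BJ)/def2-SVP in the gas phase and a barrier is counted from the separated molecules, unless something else is named. The blind forecast that the tert-butoxy-bearing carbon at substituted nitrogen path would have the lower barrier holds: the barrier in electronic energy above the separated molecules at ωB97M-V/def2-TZVP//B3LYP-D3(BJ)/def2-SVP in the gas phase on the tert-butoxy-bearing carbon at substituted nitrogen path, 17.9 kcal/mol, is lower than that on the tert-butoxy-bearing carbon at terminal nitrogen path, 20.1 kcal/mol. As to the size of the gap, the blind forecast of 4.0 kcal/mol for the gap by which the tert-butoxy-bearing carbon at substituted nitrogen path would lie below the other, both barriers taken in electronic energy above the separated molecules at ωB97M-V/def2-TZVP//B3LYP-D3(BJ)/def2-SVP in the gas phase, came out 1.8 kcal/mol too large, which counts as a hit.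

The tert-butoxy-bearing carbon at substituted nitrogen path is favoured over the tert-butoxy-bearing carbon at terminal nitrogen path, of the paths computed, and the barrier in electronic energy above the separated molecules at ωB97M-V/def2-TZVP//B3LYP-D3(BJ)/def2-SVP in the gas phase of the tert-butoxy-bearing carbon at terminal nitrogen path lies 2.2 kcal/mol above that of the tert-butoxy-bearing carbon at substituted nitrogen path. The ring products can be set side by side as well: the reaction energy in electronic energy between the separate, relaxed molecules of the two sides at ωB97M-V/def2-TZVP//B3LYP-D3(BJ)/def2-SVP in the gas phase on the tert-butoxy-bearing carbon at terminal nitrogen path, -35.4 kcal/mol, is higher than that on the tert-butoxy-bearing carbon at substituted nitrogen path, -38.4 kcal/mol. For comparison, the barrier in electronic energy above the separated molecules at B3LYP-D3(BJ)/def2-SVP in the gas phase on the tert-butoxy-bearing carbon at terminal nitrogen path, 13.1 kcal/mol, is higher than that on the tert-butoxy-bearing carbon at substituted nitrogen path, 9.4 kcal/mol.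

What, then, separates the two transition states? Bond orders are Wiberg bond orders in the IAO basis and charges are IAO charges, at B3LYP-D3(BJ)/def2-SVP. The transition state is early in both paths. In each of them the reacting atoms form a ring of five atoms. How far has each new bond come? On the path joining N2 to C6, N2-C6 stands at 22% of its change in bond order at the transition state of the tert-butoxy-bearing carbon at substituted nitrogen path, and N9-C4 stands at 43% of its change in bond order. Put as a plain statement of sequence, at the transition state of the tert-butoxy-bearing carbon at substituted nitrogen path, N9-C4 is further along than N2-C6. Turning to the path joining N2 to C4, N2-C4 stands at 32% of its change in bond order at the transition state of the tert-butoxy-bearing carbon at terminal nitrogen path, and N9-C6 stands at 34% of its change in bond order.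

Charges on the reacting atoms allow a second reading of the two structures. Among the alkene carbons the calculation places C6 with a charge of 0.13 e at the transition state of the tert-butoxy-bearing carbon at substituted nitrogen path and C4 with a charge of -0.17 e. The rival structure has C6 with a charge of 0.06 e at the transition state of the tert-butoxy-bearing carbon at terminal nitrogen path and C4 with a charge of -0.10 e. Taking the bare end of the azide, the charge on N9 at the transition state of the tert-butoxy-bearing carbon at substituted nitrogen path, -0.18 e, and that at the transition state of the tert-butoxy-bearing carbon at terminal nitrogen path, -0.19 e, are about the same. At the nitrogen that carries the cyanomethyl group, the charge on N2 at the transition state of the tert-butoxy-bearing carbon at substituted nitrogen path, -0.29 e, is more negative than that at the transition state of the tert-butoxy-bearing carbon at terminal nitrogen path, -0.23 e. Does the barrier go along with the charge on N2 at the transition state?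

In this pair the lower barrier in electronic energy above the separated molecules at ωB97M-V/def2-TZVP//B3LYP-D3(BJ)/def2-SVP in the gas phase goes with the more negative charge on N2 at the transition state.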